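`C[n:4]1[n:1][n:8][c:3](-c2ccc(-c3cccc(Cl)c3)cc2)[n:7]1`

What hangs on the ring as drawn is a methyl group on N4 and an aryl group on C3, in this reaction: `C[n:4]1[n:1][n:8][c:3](-c2ccc(-c3cccc(Cl)c3)cc2)[n:7]1>>C[N-:4][N+:7]#[C:3]c1ccc(-c2cccc(Cl)c2)cc1.[N:1]#[N:8]`. As drawn, from left to right, this step is a loss of dinitrogen from a 2-substituted tetrazole to a nitrile imine.

The left side is one neutral molecule, and its five-membered ring holds four nitrogens and one carbon. Going round the ring, N4 is bonded to N1, N1 to N8, N8 to C3, C3 to N7, and N7 back to N4. The nitrogens N1, N7 and N8 carry no substituent of their own. The aryl group on C3 is a benzene ring with a second benzene ring at its para position, and this second ring has a chlorine atom meta to the link between the two rings.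

The right side is two separate molecules. One is dinitrogen, made up of N1 and N8 alone, with a triple bond drawn between them. The other is an open chain: the methyl carbon, N4, N7, C3 and then the aryl group, in that order. This chain is neutral overall, with a formal minus charge on N4 and a formal plus charge on N7, and C3-N7 is drawn as a triple bond.

The two ring bonds that are gone are C3-N8 and N4-N1. The product side has no bond between atoms that stood apart in the ring.

By reaction energy is meant the difference between the separate, relaxed molecules of the two sides; the energies are electronic, in the gas phase; the two levels differ in how the energy is computed, not in the structures: the geometries are those of B3LYP-D3(BJ)/def2-SVP. For this step the calculation gives a reaction energy of 28.7 kcal/mol at B3LYP-D3(BJ)/def2-SVP and of 21.5 kcal/mol at B3LYP-D3(BJ)/def2-TZVP, a shift of -7.2 kcal/mol. Among the 274 steps counted for this class, the median shift is -7.1 kcal/mol, with eight of ten between -7.6 kcal/mol and -6.4 kcal/mol; this step is among those counted and lies inside that span. With a further step of this class in hand, the class's rule gives that step's reaction energy at B3LYP-D3(BJ)/def2-TZVP as the one at B3LYP-D3(BJ)/def2-SVP less 7.1 kcal/mol, give or take 0.7 kcal/mol, as far as that span reaches from the median; that margin is on the change of level alone. Applied to this step, the rule turns 28.7 kcal/mol into 21.6 kcal/mol (less 7.1 kcal/mol); at B3LYP-D3(BJ)/def2-TZVP the calculation gives 21.5 kcal/mol; the difference, 0.1 kcal/mol, is inside the margin.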